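Question: how closely can the barrier for loss of methane from `CCNN` be estimated from related reactions, before the case itself is treated?

Start with the structures. The reactant, with its labels `[NH2:8][NH:5][CH2:1][CH3:9]`, is a chain: the carbon C9 is bonded to C1, C1 to the nitrogen N5, and N5 to the terminal nitrogen N8, which carries the hydrogen H8. The products are `[H]/[N:8]=[NH+:5]\[CH2-:1]` and `[CH4:9]`. In the second product the former H8 sits on C9, so C9-H8 forms. C9 is no longer joined to the chain, so C1-C9 breaks, and N8 has given up its hydrogen, so N8-H8 breaks. What remains is a three-atom fragment drawn with a formal negative charge on C1, a formal positive charge on N5 and a double bond between N5 and N8. The reacting atoms C1, N5, N8, H8 and C9 close a ring of five atoms at the transition state. The whole change is `[NH2:8][NH:5][CH2:1][CH3:9]>>[H]/[N:8]=[NH+:5]\[CH2-:1].[CH4:9]`.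

Which other reactions may be consulted for a comparison?

The members of the class share this much: C9-H8 forms, C1-C9 and N8-H8 break, and C1-N5 and N5-N8 change their bond order, from one reactant molecule, in the RGD1 data set, computed anew at B3LYP-D3(BJ)/def2-SVP. Nothing else is shared by rule. The numbers of the class are counted over 30 of the reactions of this class from the RGD1 data set that we have computed anew, each with a path of our own that joins its two ends.

Geometry comes next. How long is the new bond to hydrogen at these saddle points? The collection spans a 10th-percentile C9-H8 length of 1.32 Å at the transition states of the class and a 90th-percentile C9-H8 length of 1.51 Å. For the carbon-carbon bond that is given up, the collection has a 10th-percentile C1-C9 length of 2.13 Å.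

What does this say for the present case? For the bond to hydrogen, the class card's estimate of 1.44 Å for C9-H8 at the transition state, made without this reaction, came out 0.03 Å too short. For the carbon-carbon separation, the class card's estimate of 2.46 Å for C1-C9 at the transition state, made without this reaction, came out exactly right. For the nitrogen end of the transfer, the class card's estimate of 1.27 Å for N8-H8 at the transition state, made without this reaction, came out 0.01 Å too long. The optimised saddle point of this reaction has 1.47 Å for C9-H8 and 2.46 Å for C1-C9 and 1.26 Å for N8-H8 at the transition state.

How far have the two breaking bonds come? A convention is needed here: bond orders are Wiberg bond orders in the IAO basis, at B3LYP-D3(BJ)/def2-SVP. By that count, at the transition state, C1-C9 is further along than N8-H8. As to where the saddle point lies on the path, the transition state is central.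

Now the energies, again with a convention stated once: unless something else is named, an energy here is an electronic energy at ωB97M-V/def2-TZVP on geometries from B3LYP-D3(BJ)/def2-SVP in the gas phase, and a barrier is counted from the minimum at the reactant end of the path.

The anchor is a median barrier of the class of 74.1 kcal/mol in electronic energy above the minimum at the reactant end of the path. The spread around it is marked at one end by a 10th-percentile barrier of the class of 63.9 kcal/mol. The other end is marked by a 90th-percentile barrier of the class of 92.6 kcal/mol.

How good is such a median as a predictor? The test over the collection yields a mean absolute error of 8.5 kcal/mol for the card's own estimate of the barrier in electronic energy (the median of the other members), each member left out in turn.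

Applied to the reaction at hand, the class card's estimate of 74.0 kcal/mol for the barrier in electronic energy above the minimum at the reactant end of the path at ωB97M-V/def2-TZVP//B3LYP-D3(BJ)/def2-SVP in the gas phase, made without this reaction, came out 3.4 kcal/mol too low.

Finally the case itself. Between reactant and the pair of products, the calculation finds a reaction energy of 32.8 kcal/mol in electronic energy between the minima at the two ends of the path at ωB97M-V/def2-TZVP//B3LYP-D3(BJ)/def2-SVP in the gas phase. For the climb to the five-atom ring, the result is a barrier of 77.4 kcal/mol in electronic energy above the minimum at the reactant end of the path at ωB97M-V/def2-TZVP//B3LYP-D3(BJ)/def2-SVP in the gas phase.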